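Which bonds change in this step, and where does its computed barrier stand within its class? In `C[C:9]([O:3][CH2:2][C:7](F)=[CH2:8])=[S:5]>>C[C:9](=[O:3])[S:5][CH2:8][C:7](F)=[CH2:2]`, C9 bears a methyl group and C7 a fluorine atom. As drawn, from left to right, this step is a [3,3] rearrangement of an O-allylic thiono compound to the S-allylic thiolo compound, drawn as one step. In the reactant `[CH2:8]=[C:7](F)[CH2:2][O:3][C:9](C)=[S:5]`, C9 holds S5 by a double bond and O3 by a single bond, and O3 is joined to the methylene carbon C2. C2 is joined to C7, whose double bond runs to the terminal methylene carbon C8. To reach the product `[CH2:2]=[C:7](F)[CH2:8][S:5][C:9](C)=[O:3]`, S5-C8 forms and O3-C2 breaks, at the two ends of the three-carbon unit C2, C7, C8. C9-O3 rises to a double bond and S5-C9 drops to a single bond. C2-C7 rises to a double bond and C7-C8 drops to a single bond. The geometries are those optimised in the gas phase, and a solvent model enters by single-point energies on them; the barriers told here are electronic energies, all at B3LYP-D3(BJ)/def2-SVP; each barrier stands above the reactant at its lowest located minimum. The transition state computed for this step is a chair. For this step a barrier of 32.9 kcal/mol in the gas phase stands beside one of 29.6 kcal/mol in a conductor-like polarizable continuum model of acetonitrile; that makes a shift of -3.3 kcal/mol. Among the steps counted for the class, 367 in all, the median of the shifts is -1.6 kcal/mol, and -2.5 kcal/mol to -0.5 kcal/mol is the span of eight in ten; this step belongs to those counted and lies below that span. As for a further step of this class, the class's rule gives that step's barrier in the conductor-like model of acetonitrile as the one in the gas phase less 1.6 kcal/mol, in most cases within 1.1 kcal/mol, the farthest that the span runs from its median; the margin is on the shift alone, not on how true the continuum model is; more than half of the median shift is margin here (1.1 kcal/mol of 1.6 kcal/mol): the direction carries to a further step, the size much less so. Taking this step as the case, 32.9 kcal/mol less 1.6 kcal/mol is 31.3 kcal/mol, beside 29.6 kcal/mol computed in the conductor-like model of acetonitrile; the gap, 1.7 kcal/mol, lies outside the margin; had nothing been taken off, 3.3 kcal/mol would lie between the two.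

How often such an estimate holds was counted on some computed cases of the class; for further cases it may hold less often.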